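Look at the step `O=[c:7]1o[c:1](O)[cH:5][nH:2]1>>[H]/[N:2]=[CH:5]/[C@@:1]1(O)O[C:7]1=O`: which bonds have to be made and broken? C7-C1 has to form and N2-C7 has to break. What else changes in the drawing? N2-C5 rises to a double bond and C1-C5 drops to a single bond.

Now read the two ends. In the reactant, C7 carries the carbonyl oxygen and stands in a five-membered ring with the ring oxygen, C1, C5 and N2, and C1 carries the hydroxyl group. In the product, N2-C7 is lost, and C1, C7 and the ring oxygen make a ring of three atoms.

And between the two ends? At the saddle point the reacting atoms form a ring of four atoms. That saddle point and the minima on both sides were optimised at B3LYP-D3(BJ)/def2-SVP, and every other level you meet here is a single point on those geometries. Two questions are open. How high is the barrier at the level of the geometry? And how far does the number differ from level to level?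

For what comes next, unless something else is named, an energy here is an electronic energy at B3LYP-D3(BJ)/def2-SVP in the gas phase, and a barrier is counted from the minimum at the reactant end of the path. This step has an 87.3 kcal/mol barrier in electronic energy above the minimum at the reactant end of the path at B3LYP-D3(BJ)/def2-SVP in the gas phase. It also has a 45.7 kcal/mol reaction energy in electronic energy between the minima at the two ends of the path at B3LYP-D3(BJ)/def2-SVP in the gas phase.

Now take the other levels one at a time. What does the first single point give for the barrier? The step shows an 87.2 kcal/mol barrier in electronic energy above the minimum at the reactant end of the path at B3LYP/def2-SVP//B3LYP-D3(BJ)/def2-SVP in the gas phase. For the two ends you get a 45.5 kcal/mol reaction energy in electronic energy between the minima at the two ends of the path at B3LYP/def2-SVP//B3LYP-D3(BJ)/def2-SVP in the gas phase. Going from B3LYP-D3(BJ)/def2-SVP to B3LYP/def2-SVP//B3LYP-D3(BJ)/def2-SVP, in electronic energy in the gas phase, moves the barrier, counted from the minimum at the reactant end of the path, by 0.1 kcal/mol, which counts as about the same.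

Next comes another single point. Here the calculation gives an 88.6 kcal/mol barrier in electronic energy above the minimum at the reactant end of the path at M06-2X/def2-TZVP//B3LYP-D3(BJ)/def2-SVP in the gas phase. The two ends stand apart by a 44.3 kcal/mol reaction energy in electronic energy between the minima at the two ends of the path at M06-2X/def2-TZVP//B3LYP-D3(BJ)/def2-SVP in the gas phase. Going from B3LYP-D3(BJ)/def2-SVP to M06-2X/def2-TZVP//B3LYP-D3(BJ)/def2-SVP, in electronic energy in the gas phase, raises the barrier, counted from the minimum at the reactant end of the path, by 1.3 kcal/mol.

And the last single point? This one gives an 86.8 kcal/mol barrier in electronic energy above the minimum at the reactant end of the path at ωB97M-V/def2-TZVP//B3LYP-D3(BJ)/def2-SVP in the gas phase. For the two ends you now read a 42.4 kcal/mol reaction energy in electronic energy between the minima at the two ends of the path at ωB97M-V/def2-TZVP//B3LYP-D3(BJ)/def2-SVP in the gas phase. Going from B3LYP-D3(BJ)/def2-SVP to ωB97M-V/def2-TZVP//B3LYP-D3(BJ)/def2-SVP, in electronic energy in the gas phase, moves the barrier, counted from the minimum at the reactant end of the path, by 0.5 kcal/mol, which counts as about the same.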